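The question is which bonds change in the step `C[c:9]1[n:4][n:1][n:3](-c2cccc(C3CCC3)c2)[n:6]1>>C[C:9]#[N+:6][N-:3]c1cccc(C2CCC2)c1.[N:4]#[N:1]`, in what sequence, and how high its barrier stands.

The reactant is a five-membered ring of four nitrogens and one carbon. C9 carries a methyl group and stands between N4 and N6. N3 carries the aryl group, a phenyl ring with a cyclobutyl group on it, and stands between N1 and N6. The drawing has two bonds break, C9-N4 and N3-N1, so N1 and N4 leave the ring as dinitrogen. On the right, C9 and N6 share a triple bond, N6 carries a formal positive charge and N3 a formal negative charge. As drawn, from left to right, this step is a loss of dinitrogen from a 2,5-disubstituted tetrazole to a nitrile imine.

The forecaster reasoned that the reverse would be a dipolar cycloaddition of the nitrile imine to dinitrogen, so it expected a path in one stage, through a single transition state with no intermediate. The forecaster reasoned that the cost would come from losing the ring's six-electron delocalization, and it expected the new triple bond of dinitrogen to be realised only behind the transition state. The forecaster also reasoned that the aryl group on N3 would spread the negative charge, which should lower the cost somewhat. The forecaster mistook C9-N4 for the weaker of the two breaking bonds, which in such a tetrazole is the nitrogen-nitrogen bond, and so it expected C9-N4 to stretch first, with N3-N1 lagging. The forecaster argued that the delocalization would be lost before the triple bonds were gained, and it concluded that the transition state would be central.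

In the calculation, the level is B3LYP-D3(BJ)/def2-SVP in the gas phase and the energies are given in electronic energy, unless something else is named; a barrier is counted from the minimum at the reactant end of the path. By bond order is meant the Wiberg bond order in the IAO basis, by charge the IAO charge. The blind forecast that the path would run in one stage holds: the path runs in one stage.

The two bonds to watch are N3-N1 and C9-N4: 24% into the stretch of the path in which the bonds change, the electronic energy at B3LYP-D3(BJ)/def2-SVP in the gas phase stands at 27.2 kcal/mol above the minimum at the reactant end of the path; C9-N4 is 1.40 Å long (bond order 1.15), N3-N1 is 1.81 Å long (0.74).

Do the two bonds change together or one after the other? The blind forecast that C9-N4 would change before N3-N1 along the path does not hold: along the path N3-N1 changes before C9-N4. N3-N1 is half changed at 31% of the stretch of the path in which the bonds change, and C9-N4 is half changed at 54% of that stretch.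

Where does the transition state lie? The transition state comes at 59% of that stretch. On the character of this saddle point, the blind forecast that the transition state would be central does not hold: judged by how far the bond changes have come at the transition state, 68% on average (under 40% early, over 60% late), the transition state is late; the per cent of the stretch says where it lies on the way, which is another measure.

How high is the saddle point? The calculation gives a barrier in electronic energy above the minimum at the reactant end of the path at ωB97M-V/def2-TZVP//B3LYP-D3(BJ)/def2-SVP in the gas phase that comes to 47.3 kcal/mol. Beside that stands a barrier in electronic energy above the minimum at the reactant end of the path at B3LYP-D3(BJ)/def2-SVP in the gas phase that comes to 39.7 kcal/mol. The blind forecast of 39.0 kcal/mol for the barrier in electronic energy above the minimum at the reactant end of the path at B3LYP-D3(BJ)/def2-SVP in the gas phase was 0.7 kcal/mol too low, which counts as a hit.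

At the saddle point the bonds to read are C9-N4 and N3-N1: 59% into the stretch of the path in which the bonds change, the electronic energy at B3LYP-D3(BJ)/def2-SVP in the gas phase stands at 39.7 kcal/mol above the minimum at the reactant end of the path; C9-N4 is 1.78 Å long (bond order 0.53), N3-N1 is 2.19 Å long (0.31). The point at 59% of that stretch is not the path's end: its energy stands 20.6 kcal/mol above the minimum at the product end of the path. The step has a 19.1 kcal/mol reaction energy in electronic energy between the minima at the two ends of the path at B3LYP-D3(BJ)/def2-SVP in the gas phase.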